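The drawing to read is `CCCCCCC[C@H]([C@H](C)C(=O)N1CCCC1=O)[OH:8].Cn1cc[n+:9]([C:3](C)=O)c1.C[C:2](=O)[O-:5]>>CCCCCCC[C@H]([C@H](C)C(=O)N1CCCC1=O)[O:8][C:3](C)=O.C[C:2](=O)[OH:5].Cn1cc[n:9]c1`. O8 is the hydroxyl oxygen of the substrate. It carries H8, and its carbon holds a straight seven-carbon chain and stands next to a carbon with a methyl group and a carbonyl group. That carbonyl group is bonded to the nitrogen of a five-membered ring that holds a second carbonyl group. C3 in the acetyl methylimidazolium is the acetyl carbon: it has a methyl group and a carbonyl oxygen, and it is bonded to N9. N9 bears the formal positive charge in a five-membered ring with a methyl group on the other nitrogen. In the acetate, O5 bears the formal negative charge and sits on C2.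

The change drawn is an acyl transfer from an acyl imidazolium ion to an alcohol, with a carboxylate taking the proton.

The new bonds are O8-C3 and H8-O5; the bonds lost are C3-N9 and O8-H8. So the acetyl group passes from N9 to O8, and H8 passes from O8 to O5. What does the transition state look like? How close is O8 to C3, and how much of the C3-N9 bond remains? Where does H8 stand between O8 and O5?

The calculation yields C3-N9 at 1.47 Å at the start of the path and O8-H8 at 1.00 Å at the start of the path. The saddle point shows 1.98 Å for O8-C3 and 1.28 Å for H8-O5 and 1.51 Å for C3-N9 and 1.14 Å for O8-H8. The new bonds come out as O8-C3 at 1.37 Å at the path's end and H8-O5 at 0.98 Å at the end of the path.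

A second measure comes in here: GFN2-xTB provided the Wiberg bond orders. The new bonds carry O8-C3 with a bond order of 0.29 at the saddle and H8-O5 with a bond order of 0.35. The same structure has C3-N9 with a bond order of 0.83 and O8-H8 with a bond order of 0.48. Inside the acetate, the computed structure has C2-O5 with a bond order of 1.37.

How high is this step, and where does it end?

Barriers are counted from the reactant-side minimum, as gas-phase electronic energy; in that minimum the molecules lie together as a single complex.

The neural network potential OrbMol v2 supplied the geometries and energies. The potential approximates ωB97M-V with def2-TZVPD. Every electronic energy carries a correction from a small network trained on similar steps at the potential's target DFT level.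

For this step the calculation returns a barrier of 4.3 kcal/mol. The step as a whole comes out with a reaction energy of -24.9 kcal/mol between the path's two minima, with the products still together as one complex. The barrier is counted from a single conformer and arrangement of the partners, and a lower one is not ruled out. The electronic energies hold no zero-point energy, while a hydrogen moves in this step. The path ends with the imidazole off the carbon, and a shallow adduct in between cannot be ruled out at the reference level.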